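Which bonds change in this step, and how high is its barrier?

Start with what sits at the reacting atoms in the reaction as drawn: `C[C:4](=O)[O:2]/[CH:6]=[N:9]/c1ccc(F)cc1>>C[C:4](=O)[N:9](c1ccc(F)cc1)[CH:6]=[O:2]`. As drawn, from left to right, this step is a Mumm rearrangement.

C4 is the carbonyl carbon of an acetyl group: it carries a methyl group and a doubly bonded oxygen that has no label, and its third bond runs to O2. O2 is a bridge, joined by single bonds to C4 on one side and to C6 on the other. C6 carries one hydrogen and a double bond to N9. N9 carries a phenyl ring with fluorine in the para position, and it has no hydrogen. The reacting atoms therefore lie in a chain, C4, O2, C6, N9, with the acetyl carbon at one end and the nitrogen at the other.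

Now read the two sides against each other. Four bonds change, all among these four atoms. The bond N9-C4 forms, joining the acetyl carbon to the nitrogen. The bond O2-C4 breaks, and the acetyl group leaves the oxygen. C6-O2 rises to a double bond, and C6-N9 drops to a single bond. Nothing changes at the methyl group, at the unlabelled carbonyl oxygen or in the fluorinated ring, and no hydrogen moves.

What is new in the product is a nitrogen with three carbon groups: N9 now bears the acetyl group through C4, a formyl group through C6, and the fluorinated ring. C6 now bears O2 as its carbonyl oxygen.

On geometries from B3LYP-D3(BJ)/def2-SVP throughout: electronic energies in the gas phase, with barriers from the reactant at its lowest located minimum. This step's barrier is 22.6 kcal/mol at B3LYP-D3(BJ)/def2-SVP and 25.0 kcal/mol at ωB97M-V/def2-TZVP: it moves by +2.4 kcal/mol. The class's own record, 96 steps computed alike: a median move of +1.9 kcal/mol, eight of ten from +0.8 kcal/mol to +2.7 kcal/mol: this step lies inside that span. For a next step of this class computed alike: add the class's median to the barrier at B3LYP-D3(BJ)/def2-SVP and allow for 1.1 kcal/mol: in eight of ten or more of these steps the sum lay that near the barrier at ωB97M-V/def2-TZVP. For this step too the sum came within the allowance: 24.5 kcal/mol, 0.5 kcal/mol from its barrier at ωB97M-V/def2-TZVP; without the median added the miss is 2.4 kcal/mol; this step is one of the 96 steps counted.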